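What happens along the path of `CCOc1cccc[n:8]1.COC(=O)[CH2:5][Br:9]>>CCOc1cccc[n+:8]1[CH2:5]C(=O)OC.[Br-:9]`, and how high is its barrier? Let us take it patiently, from the structures.

Start with what the drawing shows. N8 is the ring nitrogen, and the ring carbon next to it carries the ethoxy group. C5 is a methylene carbon bearing Br9 and the ester group. N8 carries no formal charge on the left and a positive one on the right, and bromine ends as the bromide anion. So N8-C5 forms and C5-Br9 breaks. As drawn, from left to right, this step is a Menshutkin-type alkylation of an azine at nitrogen by an alkyl halide.

Now, what could one foresee from the drawing alone? From the structures one would expect a single stage, with one transition state and no intermediate. The forecaster reasoned that the ester group on C5 should help the substitution along. It argued that the ethoxy group should feed electron density into the ring and yet stand in the way beside N8. The forecaster judged that these effects would balance to a barrier somewhat below that of simple alkyl bromides. The forecaster reasoned that N8-C5 would change before C5-Br9, because the charge on the departing bromide should find support only once the nitrogen was firmly bound. It expected the transition state to be central on the path.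

Two conventions come before the numbers. Energies are given in electronic energy at B3LYP-D3(BJ)/ma-def2-SVP (with p functions on hydrogen) in a conductor-like polarizable continuum model of acetonitrile, unless something else is named, and a barrier is counted from the complex of the two partners; the geometries were optimised in that medium too. Charges are IAO charges and bond orders are Wiberg bond orders in the IAO basis.

Keep your eye on N8, C5 and Br9: at 3% of the stretch of the path in which the bonds change the electronic energy at B3LYP-D3(BJ)/ma-def2-SVP (with p functions on hydrogen) in a conductor-like polarizable continuum model of acetonitrile is 5.6 kcal/mol above the complex of the two partners, with N8-C5 at 2.55 Å (bond order 0.05), C5-Br9 at 2.03 Å (0.89).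

Where does the transition state lie? The transition state comes at 44% of the stretch of the path in which the bonds change. The blind forecast that the transition state would be central holds: judged by how far the bond changes have come at the transition state, 41% on average (under 40% early, over 60% late), the transition state is central; the per cent of the stretch says where it lies on the way, which is another measure.

How high is the barrier? The climb comes out as a barrier in electronic energy above the complex of the two partners at ωB97M-V/def2-TZVP//B3LYP-D3(BJ)/ma-def2-SVP (with p functions on hydrogen) in a conductor-like polarizable continuum model of acetonitrile that comes to 19.3 kcal/mol. Beside it stands a barrier in electronic energy above the complex of the two partners at B3LYP-D3(BJ)/ma-def2-SVP (with p functions on hydrogen) in a conductor-like polarizable continuum model of acetonitrile that comes to 13.7 kcal/mol. The blind forecast of 17.0 kcal/mol for the barrier in electronic energy above the complex of the two partners at B3LYP-D3(BJ)/ma-def2-SVP (with p functions on hydrogen) in a conductor-like polarizable continuum model of acetonitrile was 3.3 kcal/mol too high.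

The blind forecast that the path would run in one stage holds: the path runs in one stage. On the sequence of the two bond changes: the forecast that N8-C5 would change before C5-Br9 along the path has the bond orders leaning against it: they put C5-Br9 ahead, though the lead is not large enough on every measure for a firm call.

Look once more at N8, C5 and Br9: at 49% of the stretch of the path in which the bonds change the electronic energy at B3LYP-D3(BJ)/ma-def2-SVP (with p functions on hydrogen) in a conductor-like polarizable continuum model of acetonitrile is 13.4 kcal/mol above the complex of the two partners, with N8-C5 at 2.09 Å (bond order 0.38), C5-Br9 at 2.47 Å (0.44). At 49% of that stretch the path is not yet at its end: the energy there lies 33.8 kcal/mol above the minimum at the product end of the path. The calculation gives a -20.4 kcal/mol reaction energy in electronic energy between the minima at the two ends of the path at B3LYP-D3(BJ)/ma-def2-SVP (with p functions on hydrogen) in a conductor-like polarizable continuum model of acetonitrile.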